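Problem. The reactant `CCCON(C)O` breaks up into propanal, an oxime and dihydrogen in one step: `CC[CH2:3][O:6][N:5](O)[CH3:7]>>CC[CH:3]=[O:6].O[N:5]=[CH2:7].[H][H]`. How high is the barrier, and what are the H3-H7, C7-H7, N5-O6 and C3-H3 distances at the transition state? What follows is electronic energy at B3LYP-D3/TZVP in the gas phase wherever nothing else is named, with each barrier counted from the reactant as the data set optimised it on its own. The energies are the RGD1 data set's own, at B3LYP-D3/TZVP; the set assigned the saddle point to this reaction with a trained classifier and reports no path followed from it at a DFT level; bond orders and charges are ours, at B3LYP-D3(BJ)/def2-SVP on the data set's geometries.

Solution. The drawn structures settle which bonds are involved. C3 carries H3 and is bonded to O6; O6 is bonded to N5; N5 carries the methyl carbon C7, which holds H7. In the products H7 and H3 are bonded to each other, so H3-H7 forms. C7-H7 breaks, C3-H3 breaks, and N5-O6 breaks. C3-O6 rises to a double bond, which gives the aldehyde. C7-N5 rises to a double bond, which gives the oxime. The ethyl group on C3 and the hydroxyl group on N5 appear unchanged on both sides. The reacting atoms H7, C7, N5, O6, C3 and H3 form a ring of six atoms at the transition state.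

The next question is the height of the barrier. The forecaster reasoned that a cyclic loss of dihydrogen at the cost of two carbon-hydrogen bonds should be intrinsically expensive. It reasoned that trading a weak nitrogen-oxygen single bond for two new pi bonds should bring that cost down. The forecaster reasoned that the transition state would still carry two stretched carbon-hydrogen bonds and an incomplete bond between the hydrogens, so that the relief should be limited. For this step the calculation gives a barrier of 47.7 kcal/mol in electronic energy at B3LYP-D3/TZVP in the gas phase (above the reactant as the data set optimised it on its own). On this quantity, the blind forecast of 52.0 kcal/mol for the barrier in electronic energy at B3LYP-D3/TZVP in the gas phase (above the reactant as the data set optimised it on its own) came out 4.3 kcal/mol too high. The balance between the two sides comes out as a reaction energy of 3.8 kcal/mol in electronic energy at B3LYP-D3/TZVP in the gas phase (between the molecules of the two sides, each as the data set optimised it on its own). For the back reaction the calculation gives a reverse barrier of 43.9 kcal/mol in electronic energy at B3LYP-D3/TZVP in the gas phase (above the separate products, each as the data set optimised it on its own).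

The geometry of the ring is the remaining question. The forecaster expected C3-H3 to be stretched beyond a normal length yet still held, because H3 should already be partly bonded to H7. The forecaster thought that N5-O6 would be elongated further in relative terms, since it judged this bond weak and pulled apart by the developing double bonds. According to the calculation, the saddle point shows 1.00 Å for H3-H7 and 1.31 Å for C7-H7 and 2.24 Å for N5-O6 and 1.35 Å for C3-H3 at the transition state. For the carbon-hydrogen bond at C3, the forecast of 1.35 Å for C3-H3 came out exactly right, which counts as a hit. For the bond between nitrogen and oxygen, the forecast of 1.80 Å for N5-O6 came out 0.44 Å too short.

How far has each bond come at this geometry? On the terms used, the charges are IAO charges and the bond orders are of Wiberg's kind, in the IAO basis, at B3LYP-D3(BJ)/def2-SVP on the data set's geometries. On the heavy-atom bond, N5-O6 has made 71% of its change in bond order at the transition state, and on the bond between the hydrogens, H3-H7 has made 34% of its change in bond order. For the two bonds from carbon to hydrogen, C3-H3 has made 50% of its change in bond order, and C7-H7 has made 46% of its change in bond order. In direct comparison, N5-O6 is further along than C3-H3 at the transition state, and N5-O6 is further along than C7-H7 at the transition state. The two bonds that become double show a C3-O6 bond order of 1.46 at the transition state and a C7-N5 bond order of 1.41. Over the ring, the four forming and breaking bonds have made 50% of their change in bond order on average, and the saddle point is central.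

In short: a barrier of 47.7 kcal/mol in electronic energy at B3LYP-D3/TZVP in the gas phase (above the reactant as the data set optimised it on its own); H3-H7 at 1.00 Å and C7-H7 at 1.31 Å and N5-O6 at 2.24 Å and C3-H3 at 1.35 Å at the transition state.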